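`C[CH:2]1[NH:8][C:7](O)(O)[CH2:9]1`

Notes to self on the four-ring fragmentation. On seeing the structures, the forecaster thought of a cycloreversion in which two opposite ring bonds give way and two pi bonds replace them. The forecaster reasoned that the orbitals of such a ring should align poorly for this exchange. It reasoned that the barrier should therefore sit where thermal fragmentations of four-membered rings sit, and that the hydroxyl groups and the nitrogen next to C7 would bring it below what an all-carbon ring would ask. The forecaster argued that C7-C9 should be the more stretched of the two breaking bonds at the saddle point, because the electron deficiency left on C7 would be eased by lone pairs of its three heteroatom neighbours. It reasoned that the electron excess on C9 would then be relieved as C2-N8 lengthens and the pi bond between C2 and C9 gathers. The forecaster judged that the new pi bonds would be only partly made while the ring tension would already be partly gone, and that the products should be less bound than the reactant. The forecaster concluded that the transition state should be central.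

What I can read off the drawing myself. The reactant is `C[CH:2]1[NH:8][C:7](O)(O)[CH2:9]1`, a ring of four atoms: C2, N8, C7 and C9. C2 carries a methyl group, C7 carries two hydroxyl groups, N8 has one hydrogen and C9 is a methylene. C7-C9 breaks and C2-N8 breaks. C2-C9 rises to a double bond and C7-N8 rises to a double bond. The products are `N=C(O)O` and `C=CC`, and the reacting atoms at the transition state are the four ring atoms themselves.

Geometry comes next. The calculation gives lengths of 2.07 Å for C7-C9 and 2.05 Å for C2-N8 at the transition state. A word on definitions for what comes now: by bond order is meant the Wiberg bond order in the IAO basis, by charge the IAO charge, at B3LYP-D3(BJ)/def2-SVP on the data set's geometries. For the two breaking bonds, the bond order of C7-C9 at the transition state, 0.35, and that of C2-N8, 0.36, are about the same. On how far each has come: at the transition state, C2-N8 and C7-C9 are about equally far along, and on average the two breaking bonds stand at 63% of their change in bond order at the transition state. The two bonds that pick up pi character appear in the calculation as C2-C9 with a bond order of 1.25 and C7-N8 with a bond order of 1.23. For the charges on the carbon-carbon bond that gives way, the calculation gives a charge of 0.61 e on C7 and a charge of -0.49 e on C9. On the other pair it gives a charge of 0.08 e on C2 and a charge of -0.65 e on N8.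

Now the energies, with the convention noted once: unless something else is named, an energy here is an electronic energy at B3LYP-D3/TZVP in the gas phase, and a barrier is counted from the reactant as the data set optimised it on its own. The energies are the RGD1 data set's own, at B3LYP-D3/TZVP; the set assigned the saddle point to this reaction with a trained classifier and reports no path followed from it at a DFT level; bond orders and charges are ours, at B3LYP-D3(BJ)/def2-SVP on the data set's geometries. For the ring opening the calculation gives a barrier of 61.7 kcal/mol in electronic energy at B3LYP-D3/TZVP in the gas phase (above the reactant as the data set optimised it on its own). For the balance between the two sides it gives a reaction energy of 12.0 kcal/mol in electronic energy at B3LYP-D3/TZVP in the gas phase (between the molecules of the two sides, each as the data set optimised it on its own). For the way back, alkene plus imine fragment to the ring, it gives a reverse barrier of 49.7 kcal/mol in electronic energy at B3LYP-D3/TZVP in the gas phase (above the separate products, each as the data set optimised it on its own).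

Verdicts, item by item. On the carbon-carbon distance: the blind forecast of 2.30 Å for C7-C9 at the transition state came out 0.23 Å too long. On the carbon-nitrogen distance: the forecast of 2.05 Å for C2-N8 came out exactly right, which counts as a hit. On where the saddle point lies between the two sides: the blind forecast that the transition state would be central does not hold: this is a late transition state. On the height of the climb: the blind forecast of 45.0 kcal/mol for the barrier in electronic energy at B3LYP-D3/TZVP in the gas phase (above the reactant as the data set optimised it on its own) came out 16.7 kcal/mol too low.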